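I start with the drawn structures. In `C[S:5]c1ccc(Cl)cc1` S5 carries a methyl group and a benzene ring with a chlorine on it. In `C[C:7](=[O:6])[O:1][OH:9]` O9 bears H9 and is bonded to O1. O1 sits on C7, and C7 also holds the double-bonded O6 and a methyl group. The products are `C[S@@](=O)c1ccc(Cl)cc1` and `CC(=O)O`.

Now I list the changes. S5-O9 forms. H9-O6 forms. O9-H9 breaks. O9-O1 breaks. C7-O6 drops to a single bond, and O1-C7 rises to a double bond. That makes two bonds formed and two broken, and all of it belongs to one step.

So I have one saddle point. How high is it? Which kind of energy am I quoting? Where do I put the zero?

I fix the convention before I write any number. Energies are given in electronic energy at ωB97M-V/def2-TZVP//B3LYP-D3(BJ)/def2-SVP in the gas phase, unless something else is named, and a barrier is counted from the separated molecules. On that footing the step has a barrier in electronic energy above the separated molecules at ωB97M-V/def2-TZVP//B3LYP-D3(BJ)/def2-SVP in the gas phase that comes to 16.7 kcal/mol.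

Now I walk through the kinds of energy. Zero-point energy comes next, and the step carries a barrier in electronic energy with zero-point energy above the separated molecules at ωB97M-V/def2-TZVP//B3LYP-D3(BJ)/def2-SVP in the gas phase that comes to 16.2 kcal/mol. Enthalpy is the next kind, and for it I write down a barrier in enthalpy above the separated molecules at ωB97M-V/def2-TZVP//B3LYP-D3(BJ)/def2-SVP in the gas phase that comes to 16.4 kcal/mol.

One more kind remains, I take it in the harmonic treatment, and I note a barrier in free energy (harmonic, 1 atm) above the separated molecules at ωB97M-V/def2-TZVP//B3LYP-D3(BJ)/def2-SVP in the gas phase that comes to 26.7 kcal/mol. The free energy of activation is the difference in free energy between the saddle point and the state from which the count starts. Next I treat the low modes, and the step shows a barrier in free energy (low modes after Grimme, 1 atm) above the separated molecules at ωB97M-V/def2-TZVP//B3LYP-D3(BJ)/def2-SVP in the gas phase that comes to 28.5 kcal/mol.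

The standard state is the remaining choice. I change it in the harmonic treatment and note a barrier in free energy (harmonic, 1 M) above the separated molecules at ωB97M-V/def2-TZVP//B3LYP-D3(BJ)/def2-SVP in the gas phase that comes to 24.8 kcal/mol. With the low modes treated as well, I write down a barrier in free energy (low modes after Grimme, 1 M) above the separated molecules at ωB97M-V/def2-TZVP//B3LYP-D3(BJ)/def2-SVP in the gas phase that comes to 26.6 kcal/mol.

That leaves the zero. The two partners offer a second place to start the count, and from there the step has a barrier in electronic energy above the complex of the two partners at ωB97M-V/def2-TZVP//B3LYP-D3(BJ)/def2-SVP in the gas phase that comes to 24.2 kcal/mol. For free energy from the same start I note a barrier in free energy (harmonic, 1 M) above the complex of the two partners at ωB97M-V/def2-TZVP//B3LYP-D3(BJ)/def2-SVP in the gas phase that comes to 21.6 kcal/mol.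

How far apart do the two zeros lie? Counted from the complex of the two partners the barrier in electronic energy at B3LYP-D3(BJ)/def2-SVP in the gas phase is 11.5 kcal/mol higher than counted from the separated molecules. Keep basis-set superposition in mind: with a double-zeta basis, partners that sit close use each other's basis functions, so the complex and the saddle point both come out a few kcal/mol too low relative to the separated molecules.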